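I start with the drawn chains, `C=C/[CH:7]=[CH:6]\[CH:9]=[CH:4]/[CH2:2]c1ccc(F)cc1` and `C=C/[CH:7]=[CH:6]\[CH:9]=[CH:4]/[CH2:2]OC(C)(C)C`. Each has a saturated carbon, C2, at the end of the chain, and C2 carries H2. Two double bonds stand beyond it, C4-C9 and C6-C7, and a vinyl group hangs on C7. The group that varies sits directly on C2, the atom that loses a bond: 4-fluorophenyl in one member, tert-butoxy in the other.

I do the bookkeeping now. H2 leaves C2 and lands on C7. H2-C2 breaks and H2-C7 forms. C2-C4 and C9-C6 rise to double bonds, and C4-C9 and C6-C7 drop to single bonds.

From the structures alone, the forecaster reasoned that C2 would turn trigonal as H2 left. It expected the 4-fluorophenyl ring to overlap with the developing delocalized system and spread the partial radical or charge character at C2. It thought the oxygen lone pair of the tert-butoxy group would help too, but that one heteroatom would stabilize the transition state less than a whole ring. The forecaster expected the 4-fluorophenyl member to have the lower barrier, and it guessed a size for that gap.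

The level is ωB97M-V/def2-TZVP//B3LYP-D3(BJ)/def2-SVP in the gas phase and the energies are given in electronic energy, unless something else is named; a barrier is counted from the reactant at its lowest located minimum. The blind forecast that the 4-fluorophenyl member would have the lower barrier does not hold: the barrier in electronic energy above the reactant at its lowest located minimum at ωB97M-V/def2-TZVP//B3LYP-D3(BJ)/def2-SVP in the gas phase for the 4-fluorophenyl member, 39.0 kcal/mol, is higher than that for the tert-butoxy member, 36.0 kcal/mol. On the size of the gap, the blind forecast of 2.0 kcal/mol for the gap by which the 4-fluorophenyl member would lie below the other, both barriers taken in electronic energy above the reactant at its lowest located minimum at ωB97M-V/def2-TZVP//B3LYP-D3(BJ)/def2-SVP in the gas phase, came out 5.0 kcal/mol too large.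

With the group on C2 swapped, the barrier in electronic energy above the reactant at its lowest located minimum at ωB97M-V/def2-TZVP//B3LYP-D3(BJ)/def2-SVP in the gas phase of the tert-butoxy member lies 3.0 kcal/mol below that of the 4-fluorophenyl member.

Now I open the two transition states. The varied group stands on C2. The bond to ask about is H2-C2, then H2-C7. The computed structures settle this one member at a time. H2-C2 at the transition state of the 4-fluorophenyl member, 1.42 Å, is shorter than H2-C7, 1.48 Å. For the other member, H2-C7 at the transition state of the tert-butoxy member, 1.50 Å, is longer than H2-C2, 1.41 Å.

I set the two side by side next. By bond order is meant the Wiberg bond order in the IAO basis, at B3LYP-D3(BJ)/def2-SVP. I ask how far each bond has come in both members. The two members are about the same in the H2-C7 distance, the H2-C2 distance, the share of its change in bond order that H2-C7 has made and the share of its change in bond order that H2-C2 has made, all at the transition state. On the place of the saddle point along the path, the transition state is central in both members.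

Where does each step end? In the calculation, the reaction energy in electronic energy between the separate, relaxed molecules of the two sides at ωB97M-V/def2-TZVP//B3LYP-D3(BJ)/def2-SVP in the gas phase for the tert-butoxy member, -2.4 kcal/mol, is lower than that for the 4-fluorophenyl member, 0.5 kcal/mol.

I finish with one more look at the two barriers. The barrier in electronic energy above the reactant at its lowest located minimum at B3LYP-D3(BJ)/def2-SVP in the gas phase for the tert-butoxy member, 33.3 kcal/mol, is lower than that for the 4-fluorophenyl member, 35.9 kcal/mol.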